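`CC(=O)OC[C:7](COC(C)=O)=[C:3]=O.FC(F)(F)[C:2]#[CH:5]`

Straight off the drawing, the groups at the reacting atoms: two acetoxymethyl arms on C7, a carbonyl oxygen on C3, a trifluoromethyl group on C2, and one hydrogen on C5, in `CC(=O)OC[C:7](COC(C)=O)=[C:3]=O.FC(F)(F)[C:2]#[CH:5]>>CC(=O)OC[C:7]1(COC(C)=O)[C:3](=O)[C:2](C(F)(F)F)=[CH:5]1`. As drawn, from left to right, this step is a [2+2] cycloaddition of a ketene with an alkyne to a cyclobutenone. On the left, `CC(=O)OC[C:7](=[C:3]=O)COC(C)=O` is the ketene, with C7 double-bonded to C3 and C3 double-bonded to its oxygen. Each arm reaches C7 through a methylene carbon, and that methylene carbon holds the oxygen of an acetate ester. C7 bears carbons alone, and C3 stands between C7 and the oxygen. Its partner `[CH:5]#[C:2]C(F)(F)F` is trifluoropropyne, a terminal alkyne with C2 and C5 joined by the triple bond. On the right stands `CC(=O)OC[C:7]1(COC(C)=O)[CH:5]=[C:2](C(F)(F)F)[C:3]1=O`. Two bonds are new on this side: C7-C5 forms, pairing the arm-bearing ketene carbon with the hydrogen-bearing alkyne carbon, and C3-C2 forms, pairing the carbonyl carbon with the carbon that bears the trifluoromethyl group. C7-C3 drops to a single bond. C2-C5 is triple in the alkyne and double in the product. The product holds a four-membered ring with one carbon-carbon double bond and one ketone group in it. In that ring, C7 stands between C3 and C5, and C3 stands between C7 and C2. The two levels differ in how the energy is computed, not in the structures: the geometries are those of B3LYP-D3(BJ)/def2-SVP; the energies are electronic, in the gas phase; by reaction energy is meant the difference between the separate, relaxed molecules of the two sides. This step's reaction energy reads -49.1 kcal/mol at B3LYP-D3(BJ)/def2-SVP and -46.0 kcal/mol at ωB97M-V/def2-TZVP: the reaction energy shifts by +3.1 kcal/mol. Among the 108 steps counted for this class, the median shift is +2.4 kcal/mol, with eight of ten between +0.3 kcal/mol and +3.7 kcal/mol; among those counted, this step lies inside that span. For a further step of this class, add 2.4 kcal/mol to the value at B3LYP-D3(BJ)/def2-SVP, and the result estimates that step's reaction energy at ωB97M-V/def2-TZVP, allowing 2.1 kcal/mol, that span's farthest reach from its median; it is the shift's spread that the margin measures: how near either level comes to the true value is another matter; 2.1 kcal/mol of margin on a median of 2.4 kcal/mol is more than half: what carries to a further step is the direction of the shift more than its size. Worked on this step, -49.1 kcal/mol plus 2.4 kcal/mol makes -46.7 kcal/mol; the calculation at ωB97M-V/def2-TZVP has -46.0 kcal/mol, 0.7 kcal/mol away, inside the margin; if the 2.4 kcal/mol is left out, the gap comes to 3.1 kcal/mol.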